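A: What does this step make of its two molecules, and how far apart do its two sides lie?

B: Start with the groups on the reacting atoms in the reaction as drawn: `FC(F)(F)c1ccc([C:7]([CH:3]=[C:1]=[O:5])=[O:8])cc1.[CH2:4]=[O:6]>>FC(F)(F)c1ccc([C:7]2=[CH:3][C:1](=[O:5])[O:6][CH2:4][O:8]2)cc1`. The step drawn here, read from left to right, is a [4+2] cycloaddition of an alpha-oxoketene with a carbonyl compound to a 1,3-dioxin-4-one. Two molecules stand on the left. One of them, `FC(F)(F)c1ccc([C:7]([CH:3]=[C:1]=[O:5])=[O:8])cc1`, has a ketene end: C1 bears O5 and C3, each by a double bond. C3 carries one hydrogen and is joined to C7, a ketone carbon with O8 as its carbonyl oxygen. C7 also bears a phenyl ring, and a trifluoromethyl group sits on that ring opposite C7. The other molecule is formaldehyde, `[CH2:4]=[O:6]`, and its carbon C4 carries two hydrogens as its only substituents beside O6. Two bonds form. In O8-C4, the ketone oxygen of the larger molecule takes the formaldehyde carbon as a new partner. In C1-O6, the formaldehyde oxygen takes the ketene carbon. The drawing marks no bond as broken outright; what changes beyond the new bonds is bond order. C4-O6 drops to a single bond, and so does O8-C7. C3-C1 also drops to a single bond, while C7-C3 rises to a double bond. The right side is one molecule, `FC(F)(F)c1ccc([C:7]2=[CH:3][C:1](=[O:5])[O:6][CH2:4][O:8]2)cc1`, a six-membered ring with two oxygen atoms in it. C4 is now the methylene link between O6 and O8.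

Everything here is at B3LYP-D3(BJ)/def2-SVP in the gas phase, the geometries and harmonic frequencies too; for both reaction energies the reactant side's energy is taken off the product side's: a difference between the separate, relaxed molecules of the two sides; throughout this class two molecules become one; free energies are for ideal gases at 298.15 K, each species at 1 atm. The correction of this step is +19.4 kcal/mol: its reaction energy is -36.7 kcal/mol in electronic energy and -17.3 kcal/mol in free energy. +14.8 kcal/mol is the entropy term by itself: two freely moving molecules have become one, which trades translation and rotation for vibration; beside the entropy term stands +4.6 kcal/mol of zero-point energy and thermal enthalpy. Across all classes, over 22,021 computed steps in which two molecules become one (none larger than 28 non-hydrogen atoms), the corrections centre on a median of +18.1 kcal/mol, with four in five between +16.1 kcal/mol and +19.7 kcal/mol; where no class is known, add 18.1 kcal/mol to the electronic reaction energy and keep a margin of 2.0 kcal/mol. That margin comes from the classes counted, most of them cycloadditions, and does not hold for every class: many steps that join two molecules add only about 15 kcal/mol. Counting this class alone, 473 steps give a median correction of +19.7 kcal/mol, four in five between +18.8 kcal/mol and +20.5 kcal/mol; this step lies inside that range. The class's rule gives a further step's reaction energy in free energy as its electronic reaction energy plus 19.7 kcal/mol, give or take 0.9 kcal/mol, as far as that range reaches from the median; such a margin covers the correction alone and says nothing of how accurate either reaction energy is. On this step, by the count of molecules alone, -36.7 kcal/mol plus 18.1 kcal/mol gives -18.6 kcal/mol, 1.3 kcal/mol from the computed -17.3 kcal/mol: inside the count's margin of 2.0 kcal/mol. The class's rule, worked likewise: -36.7 kcal/mol plus 19.7 kcal/mol gives -17.0 kcal/mol, 0.3 kcal/mol from the computed -17.3 kcal/mol, inside the class's margin of 0.9 kcal/mol; the nearer estimate is the class's.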